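`[CH2:2]=[N+:6]=[N-:9].CC(C)/[CH:4]=[CH:5]/C`

Before any barrier is quoted, what has to happen to the bonds? C2-C5 forms and N9-C4 forms, joining `[CH2:2]=[N+:6]=[N-:9]` to `CC(C)/[CH:4]=[CH:5]/C`. The alkene bond C5-C4 drops to a single bond, and so does C2-N6. The product `CC(C)[C@H:4]1[N:9]=[N:6][CH2:2][C@@H:5]1C` holds a ring of five atoms, with the isopropyl group on C4 and a methyl group on C5.

One saddle point lies on the way. How high is it, and in which sense of the word? A convention has to be fixed, and it is this: unless something else is named, an energy here is an electronic energy at ωB97M-V/def2-TZVP on geometries from B3LYP-D3(BJ)/def2-SVP in the gas phase, and a barrier is counted from the separated molecules. Under that convention the calculation finds a barrier in electronic energy above the separated molecules at ωB97M-V/def2-TZVP//B3LYP-D3(BJ)/def2-SVP in the gas phase that comes to 19.4 kcal/mol.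

What does the vibrational ground state do to this number? With it included, the same saddle point shows a barrier in electronic energy with zero-point energy above the separated molecules at ωB97M-V/def2-TZVP//B3LYP-D3(BJ)/def2-SVP in the gas phase that comes to 21.4 kcal/mol. And thermal energy? The next quantity is a barrier in enthalpy above the separated molecules at ωB97M-V/def2-TZVP//B3LYP-D3(BJ)/def2-SVP in the gas phase that comes to 20.4 kcal/mol. What of the free energy, given that two molecules become one? The harmonic treatment yields a barrier in free energy (harmonic, 1 atm) above the separated molecules at ωB97M-V/def2-TZVP//B3LYP-D3(BJ)/def2-SVP in the gas phase that comes to 33.0 kcal/mol. As for the size of that step, going from electronic energy to free energy (harmonic, 1 atm) at B3LYP-D3(BJ)/def2-SVP in the gas phase raises the barrier, counted from the separated molecules, by 13.5 kcal/mol.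

Can the softest vibrations be trusted as harmonic oscillators? The treatment after Grimme places the entropy of each vibration between that of a harmonic oscillator and that of a free rotor, closer to the rotor the softer the vibration is, while zero-point energy and enthalpy stay harmonic. Handled in this way, the step has a barrier in free energy (low modes after Grimme, 1 atm) above the separated molecules at ωB97M-V/def2-TZVP//B3LYP-D3(BJ)/def2-SVP in the gas phase that comes to 33.4 kcal/mol.

Which standard state is meant? The other choice leads to a barrier in free energy (low modes after Grimme, 1 M) above the separated molecules at ωB97M-V/def2-TZVP//B3LYP-D3(BJ)/def2-SVP in the gas phase that comes to 31.5 kcal/mol.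

There remains the question of what other levels make of the same geometries. Side by side, with the saddle point and the minima on both sides kept as optimised at B3LYP-D3(BJ)/def2-SVP, the barrier in electronic energy above the separated molecules in the gas phase comes to 15.4 kcal/mol at B3LYP-D3(BJ)/def2-SVP, 21.0 kcal/mol at B3LYP/6-31G(d), 18.5 kcal/mol at ωB97X-D/def2-SVP and 19.4 kcal/mol at ωB97M-V/def2-TZVP. Against the level of the geometry itself, going from B3LYP-D3(BJ)/def2-SVP to B3LYP/6-31G(d)//B3LYP-D3(BJ)/def2-SVP, in electronic energy in the gas phase, raises the barrier, counted from the separated molecules, by 5.6 kcal/mol. For the other functional in the same basis, going from B3LYP-D3(BJ)/def2-SVP to ωB97X-D/def2-SVP//B3LYP-D3(BJ)/def2-SVP, in electronic energy in the gas phase, raises the barrier, counted from the separated molecules, by 3.1 kcal/mol.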